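`C=CC[N:7]=[N+:6]=[N-:3].FC(F)(F)OC[C:8]#[CH:1]>>C=CC[n:7]1[n:6][n:3][c:8](COC(F)(F)F)[cH:1]1`

`C=CC[N:7]=[N+:6]=[N-:3].c1coc(C[C:8]#[CH:1])n1>>C=CC[n:7]1[n:6][n:3][c:8](Cc2ncco2)[cH:1]1`

Each of the two reactions drawn here, read from left to right, is a 1,3-dipolar cycloaddition of an azide to an alkyne.

One group is all that separates the two drawings: the trifluoromethoxy member has a trifluoromethoxy group where the oxazol-2-yl member has an oxazol-2-yl group. Both start from allyl azide: N7 carries the allyl chain, N6 is the central nitrogen with the formal plus charge, and N3 is the terminal nitrogen with the formal minus charge. The partner in each is a terminal alkyne, with C1 the end carbon carrying hydrogen and C8 the inner carbon carrying a methylene. In the trifluoromethoxy member, that methylene is bonded to the oxygen of the group, and the oxygen to a carbon with three fluorines. In the oxazol-2-yl member, it is bonded to the ring carbon lying between the oxygen and the nitrogen of a five-membered oxazole ring. Either way, the group is attached to the methylene next to C8, and that methylene is itself no reacting atom. Two bonds form, N7-C1 and N3-C8, and no bond is drawn as breaking. The alkyne bond C1-C8 and the azide bonds N7-N6 and N6-N3 end up inside the new ring. Each product is a triazole whose ring runs N7, N6, N3, C8, C1, with the allyl chain on N7 and the methylene carrying the varied group on C8.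

No structure is optimised anew for either level: the geometries are those of B3LYP-D3(BJ)/def2-SVP; the numbers compared are electronic energies in the gas phase; a gap is called only where it is larger than 1.0 kcal/mol; the zero of both barriers is the separated molecules.

At B3LYP-D3(BJ)/def2-SVP, the trifluoromethoxy member has a barrier of 10.8 kcal/mol and the oxazol-2-yl member one of 12.0 kcal/mol, a gap of 1.2 kcal/mol with the trifluoromethoxy member as the lower.

The trifluoromethoxy member's barrier stands at 15.0 kcal/mol and the oxazol-2-yl member's at 17.2 kcal/mol at B3LYP-D3(BJ)/def2-TZVP: the trifluoromethoxy member has the lower barrier, by 2.2 kcal/mol.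

Set against B3LYP-D3(BJ)/def2-SVP, B3LYP-D3(BJ)/def2-TZVP moves the trifluoromethoxy member's barrier by +4.2 kcal/mol and the oxazol-2-yl member's by +5.2 kcal/mol; the oxazol-2-yl member's barrier less the trifluoromethoxy member's makes a gap of +1.2 kcal/mol before the change and of +2.2 kcal/mol after, a move of 1.0 kcal/mol.

Over 510 counted pairs, made of 385 reactions of this class, a barrier's move has a median size of 3.9 kcal/mol, a gap's move one of 0.3 kcal/mol, and eight of ten gaps move by no more than 0.7 kcal/mol; where the gap is called at B3LYP-D3(BJ)/def2-SVP, in 267 pairs, the order holds at B3LYP-D3(BJ)/def2-TZVP in 217, turns in 1 and is too close to call in 49; this pair is one of those counted.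

When a further pair of the class is taken up, the estimate of the gap at B3LYP-D3(BJ)/def2-TZVP is the gap at B3LYP-D3(BJ)/def2-SVP, to within 0.7 kcal/mol in eight cases of ten; the barriers themselves move at least twice as far: 3.9 kcal/mol in the median against 0.3 kcal/mol; none of these numbers says how accurate either level is.

This pair's own move of the gap, 1.0 kcal/mol, lies beyond the 0.7 kcal/mol that covers eight cases of ten; and the order stands: the lower barrier is the trifluoromethoxy member's at B3LYP-D3(BJ)/def2-SVP and at B3LYP-D3(BJ)/def2-TZVP.

How often such an estimate holds was counted on some computed cases of the class; for further cases it may hold less often.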